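In `C([C@@H](C)[CH:4]=[O:1])(=O)CCCCCCC.[CH:3]1=[C:7]([N:9]2CCC[C@H]2[C:6]([OH:8])=O)CCOC1>>C(CCC)CCCC(=O)[C@@H](C)[C@@H:4]([OH:1])[C@@H:3]1COCC/[C:7]1=[N+:9]1/CCC[C@H]1[C:6]([O-:8])=O`, C4 is the aldehyde carbon of the substrate, double-bonded to O1 and attached to a stereocentre that carries a methyl group and a ketone carbonyl. In the partner, C3 is a ring carbon joined by a double bond to C7, and C7 carries N9. The carbon beside N9 bears the carboxylic acid group, where O8 holds H8. The pyranone proline enamine thus contains a six-membered ring with one oxygen and a five-membered ring with one nitrogen. Between the two sides, C4-C3 forms, O1-H8 forms and H8-O8 breaks; C7-C3 and C4-O1 each drop to a single bond, and N9-C7 becomes a double bond. The product carries a positive formal charge on N9 and a negative one on O8.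

What happens here is an addition of a proline enamine to an aldehyde.

How high is the barrier of this step? What becomes of that number when the kind of energy changes, and when the reference changes?

A neural network potential named OrbMol v2 supplied both geometries and energies. Throughout this discussion, values are gas-phase electronic energy, counted from the separated molecules, except where stated. This step has a barrier of 5.6 kcal/mol, in electronic energy, above the isolated molecules. The path began from one initial conformer.

The kind of energy comes next. The treatment of low modes after Grimme gives each vibration an entropy between that of a harmonic oscillator and that of a free rotor, the softer the vibration the closer to the rotor, while zero-point energy and enthalpy stay harmonic. In the calculation, free energy (298 K and 1 atm, Grimme's treatment of low modes) instead of electronic energy lifts the barrier counted from the separate molecules by 16.4 kcal/mol. The step then has a barrier of 22.0 kcal/mol, in free energy, above the separate molecules.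

The reference is the second choice: the two molecules apart, or the two molecules held together. The same saddle point also carries a barrier of 18.8 kcal/mol, in electronic energy, above the complex of the two partners. Put as a gap between the two references, the electronic barrier is 13.2 kcal/mol higher from the partners' complex than from the separated molecules. For the free energy, the saddle point carries a barrier of 19.6 kcal/mol, in free energy, above the complex of both partners.

The reaction shows a reaction energy of 1.0 kcal/mol, in electronic energy, from one end of the path to the other (the zero here is the complex, not the separate molecules). The potential mimics ωB97M-V in def2-TZVPD. To match DFT on similar steps, the energy of the saddle point was lowered by three tenths of a kcal/mol.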